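`[CH:9]#[N+:7][NH-:1].C[C:3](C)=[CH2:2]>>C[C:3]1(C)[CH:9]=[N:7][NH:1][CH2:2]1`

`[CH:9]#[N+:7][NH-:1].C[C:3](C=O)=[CH2:2]>>C[C@:3]1(C=O)[CH:9]=[N:7][NH:1][CH2:2]1`

The pair shown is made of two reactions of a single class: from left to right as drawn, a 1,3-dipolar cycloaddition of a nitrile imine to an alkene each time.

The methyl member and the formyl member both have on the left-hand side the same nitrile imine, a chain of C9, N7 and N1 with a positive formal charge on N7 and a negative one on N1, beside an alkene with its double bond between C3 and the methylene end C2. On the right-hand side of each stands a single neutral molecule, a five-membered ring of C3, C9, N7, N1 and C2. The new bonds are C9-C3 and N1-C2. No bond is gone outright: C9-N7 drops from a triple to a double bond, and C3-C2 drops to a single bond. The one changed group sits directly on C3, an atom whose bonds change, on both sides of the reaction: the methyl member has two methyl groups on C3, the formyl member one methyl group and one formyl group.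

The four reaction energies are computed at B3LYP-D3(BJ)/def2-SVP for the gas phase; structures are not part of the comparison: reactants and products are those of B3LYP-D3(BJ)/def2-SVP, and so are the harmonic frequencies; for both members the reaction energy is taken between the separate, relaxed molecules of the two sides, right-hand side less left-hand side; reaction energies are ranked with their signs, the more negative being the lower, and not ranked at 1.0 kcal/mol or less apart; in the free energies the temperature is 298.15 K and each molecule is an ideal gas at 1 atm; where two molecules become one, the free motion of two is traded for vibration in one, and the entropy so lost puts the reaction energy in free energy above the electronic one. The methyl member's reaction energy in electronic energy amounts to -60.1 kcal/mol, the formyl member's to -56.6 kcal/mol; the methyl member's reaction energy is the lower of the two, by 3.5 kcal/mol. In free energy the methyl member shows a reaction energy of -41.4 kcal/mol, the formyl member one of -38.2 kcal/mol; the difference comes to 3.2 kcal/mol, and the lower value belongs to the methyl member. The difference, the formyl member's reaction energy less the methyl member's, is itself a reaction energy: that of a formal exchange, the formyl member's reaction run forwards and the methyl member's run backwards. Between electronic energy and free energy the shifts in reaction energy are +18.7 kcal/mol for the methyl member, +18.4 kcal/mol for the formyl member; the difference reads +3.5 kcal/mol in electronic energy and +3.2 kcal/mol in free energy and so changes by 0.3 kcal/mol. In this class, where 149 pairs of 178 reactions are counted, 0.4 kcal/mol is the median size of a difference's change, 19.2 kcal/mol that of a reaction energy's shift; in eight pairs out of ten the change is 0.8 kcal/mol or less; 101 pairs can be ranked in electronic energy, and in free energy the ranking is unchanged in 93, reversed in none and lost, as too close, in 8; this pair is part of that count. For one more pair from the class, estimate the difference in free energy by the one in electronic energy; eight times out of ten the two lie within 0.8 kcal/mol; the ranking is kept in 93 of 101 ranked pairs; the 0.4 kcal/mol of a difference compares with 19.2 kcal/mol for a reaction energy on its own: at least double; what is measured is the change of the kind of energy, not the error of the harmonic treatment. Carried over unchanged, this pair's difference would be off by 0.3 kcal/mol, within the 0.8 kcal/mol allowed; and the methyl member keeps the lower reaction energy from electronic energy to free energy.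

How often such an estimate holds was counted on some computed cases of the class; for further cases it may hold less often.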